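`C/[N+:6]([O-:2])=[CH:4]/c1cccs1.O=C[CH:1]=[CH2:3]`

The reacting atoms form a ring of five atoms, and that ring is where I start. I walk round it: C4, N6, O2, C3, C1, and back to C4. I write the reaction down as drawn: `C/[N+:6]([O-:2])=[CH:4]/c1cccs1.O=C[CH:1]=[CH2:3]>>C[N:6]1[O:2][CH2:3][C@H:1](C=O)[C@H:4]1c1cccs1`. As drawn, from left to right, this step is a 1,3-dipolar cycloaddition of a nitrone to an alkene. I fix my terms now: bond orders are Wiberg bond orders in the IAO basis and charges are IAO charges.

I take the left partner. C4 carries one hydrogen and the thienyl group, and it is double-bonded to N6. N6 bears a methyl group and the formal plus charge. O2 sits on N6 with the formal minus charge. Now the right partner. C1 and C3 share the double bond. C3 is the methylene end. C1 carries one hydrogen and the formyl group.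

So I can name the work. Two bonds form: O2-C3 and C4-C1. C4-N6 drops to a single bond. C1-C3 drops to a single bond. In the drawn product the formyl group stays on C1 and the thienyl group stays on C4, and both of these carbons are stereocentres. I commit to one geometry: the calculation follows the endo transition state, with the formyl C=O s-cis to the C1-C3 double bond.

Energies come next. Here the level is B3LYP-D3(BJ)/def2-SVP in the gas phase, energies are told in electronic energy and a barrier is measured from the complex of the two partners, save where something else is named. I keep my eye on C4-C1 and O2-C3. At 3% of the stretch of the path in which the bonds change, the electronic energy at B3LYP-D3(BJ)/def2-SVP in the gas phase is 3.0 kcal/mol above the complex of the two partners, with C4-C1 at 2.85 Å (bond order 0.04), O2-C3 at 2.35 Å (0.12).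

How high is the top of the climb? The calculation gives a 14.6 kcal/mol barrier at B3LYP-D3(BJ)/def2-SVP in the gas phase, in electronic energy, above the complex of the two partners. Right beside it stands a 15.4 kcal/mol barrier at ωB97M-V/def2-TZVP//B3LYP-D3(BJ)/def2-SVP in the gas phase, in electronic energy, above the complex of the two partners.

Where does the transition state lie? The transition state comes at 52% of the stretch of the path in which the bonds change. How far have the two forming bonds come there? At the transition state the two forming bonds stand, on average, at 45% of their change in bond order; under 40% counts as early and over 60% as late, so it is central; the per cent of the stretch measures something else, the place on the way. Good, I note that and move on.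

Do O2-C3 and C4-C1 change together or one after the other? Along the path O2-C3 changes before C4-C1. I pin that down bond by bond: O2-C3 is half changed at 45% of the stretch of the path in which the bonds change, and C4-C1 is half changed at 69% of that stretch. One more plain fact goes down in my notes. The path runs in one stage.

I go on to the far side of the top and check C4-C1 and O2-C3 again. At 96% of the stretch of the path in which the bonds change, the electronic energy at B3LYP-D3(BJ)/def2-SVP in the gas phase is 1.4 kcal/mol below the complex of the two partners, with C4-C1 at 1.75 Å (bond order 0.81), O2-C3 at 1.47 Å (0.92). From the point at 96% of that stretch the energy has 5.7 kcal/mol yet to fall to the minimum at the product end of the path. For the step as a whole I write down a -7.1 kcal/mol reaction energy at B3LYP-D3(BJ)/def2-SVP in the gas phase, in electronic energy, between the minima at the two ends of the path. For steps much like this one the more reliable ωB97M-V/def2-TZVP puts the reaction energy about 9 kcal/mol lower than B3LYP-D3(BJ)/def2-SVP does, which would make it about -16 kcal/mol for this step.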